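The reaction as drawn is `CO/[CH:8]=[CH:9]/[CH:6]=[CH2:3].O=C1C=C(F)C(=O)[CH:2]=[CH:5]1>>CO[C@H:8]1[CH:9]=[CH:6][CH2:3][C@H:2]2C(=O)C(F)=CC(=O)[C@@H:5]12`. A methoxy group sits on C8, one terminus of the diene, while the other terminus, C3, is a bare methylene end. C9 and C6, the two inner carbons of the diene, each carry one hydrogen. On the dienophile, C2 and C5 also bear one hydrogen each, and each of them is bonded to a carbonyl carbon. The fluorine stands on the other ring double bond, on the carbon next to the carbonyl that adjoins C2.

Reading across the arrow, C3-C2 and C8-C5 are the two new bonds, and they close a six-membered ring in the product. C6-C9 rises to a double bond, whereas C3-C6, C9-C8 and C2-C5 each drop to a single bond. The step drawn here, read from left to right, is a Diels-Alder reaction.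

The saddle point and the minima on both sides were optimised at B3LYP-D3(BJ)/def2-SVP in the gas phase, and every other level discussed here is a single point on those geometries. At the saddle point the reacting atoms form a ring of six atoms, and the arrangement is endo: the rest of the ring that holds C2 and C5 points towards C6 and C9.

Two questions remain open once the structures have been read. How high is the barrier at the level of the geometries, and how far does that number differ at the other two levels? What reaction energy does each level give?

Throughout, read every energy as electronic energy at B3LYP-D3(BJ)/def2-SVP in the gas phase unless the sentence names something else, and every barrier as measured from the separated molecules. The calculation assigns this step a 2.7 kcal/mol barrier at B3LYP-D3(BJ)/def2-SVP in the gas phase, in electronic energy, above the separated molecules. Across the whole step, it finds a -39.1 kcal/mol reaction energy at B3LYP-D3(BJ)/def2-SVP in the gas phase, in electronic energy, between the separate, relaxed molecules of the two sides.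

The next level differs in its basis set alone, and the single points there yield a 2.6 kcal/mol barrier at B3LYP-D3(BJ)/6-31G(d)//B3LYP-D3(BJ)/def2-SVP in the gas phase, in electronic energy, above the separated molecules. In electronic energy in the gas phase, the change from B3LYP-D3(BJ)/def2-SVP to B3LYP-D3(BJ)/6-31G(d)//B3LYP-D3(BJ)/def2-SVP moves the barrier, counted from the separated molecules, by 0.1 kcal/mol, which counts as about the same. For the whole step, the same single points yield a -38.0 kcal/mol reaction energy at B3LYP-D3(BJ)/6-31G(d)//B3LYP-D3(BJ)/def2-SVP in the gas phase, in electronic energy, between the separate, relaxed molecules of the two sides.

The third level differs in functional and in basis set alike. Its single points on the same structures yield an 11.2 kcal/mol barrier at ωB97X-D/def2-TZVP//B3LYP-D3(BJ)/def2-SVP in the gas phase, in electronic energy, above the separated molecules. In electronic energy in the gas phase, the change from B3LYP-D3(BJ)/def2-SVP to ωB97X-D/def2-TZVP//B3LYP-D3(BJ)/def2-SVP raises the barrier, counted from the separated molecules, by 8.5 kcal/mol. For the whole step, this last set of single points comes to a -38.2 kcal/mol reaction energy at ωB97X-D/def2-TZVP//B3LYP-D3(BJ)/def2-SVP in the gas phase, in electronic energy, between the separate, relaxed molecules of the two sides.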